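`O=[N+](c1c[c:4]([NH:7][C:3]([CH2:1][Cl:5])=[O:6])c(N2CCCCC2)cc1)[O-]`

The part that moves is the chloroacetyl arm on N7, and you asked what it costs to swing that arm about C3-N7. Here is the molecule: `O=[N+](c1c[c:4]([NH:7][C:3]([CH2:1][Cl:5])=[O:6])c(N2CCCCC2)cc1)[O-]`. What happens here is a turn about the bond from carbon to nitrogen of an N-aryl amide. Read the axis off the drawing: C3 carries O6 and the chloromethyl arm C1-Cl5, while N7 carries H7 and the aromatic carbon C4, which stands beside the ring carbon bearing the piperidine. Geometries and energies were computed with a neural network potential, OrbMol v2. A nitro group completes the ring.

A forecaster, given the structures, the kind of step and a remark on the starting form, and no number, reasoned that turning C3-N7 broke the overlap between the nitrogen lone pair and the carbonyl. It judged the form before the turn the less favoured arrangement for a secondary amide, with the aryl ring across from O6 and next to C1, pushed by its piperidine neighbour out of the amide plane, and with the carbonyl and nitrogen-hydrogen dipoles poorly aligned. It took the form after the turn as the normal arrangement, where the ring could lie closer to the amide plane, a ring hydrogen could touch O6, and H7 gained a contact with Cl5 while keeping its contact with the piperidine nitrogen. The forecaster added, mistakenly, that the electron-poor nitro ring weakened donation from nitrogen into the ring, leaving more for the carbonyl (an electron-poor ring in fact draws more of the lone pair and leaves the carbonyl less), and it placed the final form clearly below the first. It thought the chloromethyl group made the carbonyl more electron-hungry and raised the intrinsic barrier, and it obtained the climb by subtracting the height of the first form above the favoured one from that barrier. At the transition state it pictured resonance lost and N7 pyramidalised, with the axis stretched toward a single bond between a trigonal carbon and an amine-like nitrogen.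

Now hold that reasoning against the calculation. Energies are gas-phase electronic energy, counted from the first minimum, if nothing else is said. Your turn costs a barrier of 18.2 kcal/mol in electronic energy. The path began from one initial conformer. The guess for the barrier in electronic energy, 12.5 kcal/mol, ended up 5.7 kcal/mol too low. The partner figure is a barrier of 21.8 kcal/mol in electronic energy for the way back, and alongside it stands 17.8 kcal/mol as the free energy of activation at 298 K and one atmosphere (low modes treated after Grimme). Counted from the start, the final form is 3.6 kcal/mol lower in electronic energy. In free energy at 298 K, the end minus the start is -3.7 kcal/mol. On the end minus the start in electronic energy the forecaster offered -6.0 kcal/mol, which is 2.4 kcal/mol too low. OrbMol v2 aims to copy ωB97M-V/def2-TZVPD.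

Next comes the motion itself. H7 and C4 trade places: H7 is on the side of O6 before the turn, C4 after the turn. The dihedral angle O6-C3-N7-H7 passes from about 0° before the turn to 62° at the saddle point and to about 180° after the turn. The torsion O6-C3-N7-C4 is about 165° before the turn, -58° in the transition structure and about 0° after the turn. At the transition state H7 and C4 straddle the carbonyl plane and lean toward O6. The group joined through C3-C1 turns as well, and the dihedral angle O6-C3-C1-Cl5 reads 116° at the transition state, against about 115° before the turn and about -175° after the turn. The group joined through N7-C4 turns as well. C3-O6 reads 1.20 Å at the saddle point, against 1.21 Å before the turn and 1.21 Å after the turn. The sum of the three bond angles at N7 reads about 330° at the transition state, against 359° before the turn and 360° after the turn. Only one of the two paths over the top was computed. C3-N7 goes from 1.36 Å through 1.45 Å in the transition state to 1.35 Å. On the axis at the transition state the forecaster named 1.43 Å, which is 0.02 Å too short.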